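The bonds to make and break, named by their atom labels, are read from this drawing: `CCC(=O)[N-:2][N+:7](C)=[CH2:1].COC[C:3]#[CH:5]>>CCC(=O)[N:2]1[N:7](C)[CH2:1][CH:5]=[C:3]1COC`. The step drawn here, read from left to right, is a 1,3-dipolar cycloaddition of an azomethine imine to an alkyne. Two bonds form: C1-C5 joins the methylene end of the azomethine imine to the alkyne carbon that bears hydrogen, and N2-C3 joins the negatively charged nitrogen to the alkyne carbon that bears the side chain. No bond is lost outright. C1-N7 drops to a single bond, and C5-C3, a triple bond on the reactant side, is a double bond on the product side. In the azomethine imine, N2 carries a formal negative charge and a propanoyl group, while N7 carries a formal positive charge, a methyl group and a double bond to the methylene carbon C1. The alkyne partner is an ether: C5 is the end carbon with its one hydrogen, and C3 carries a methoxymethyl group. The product is a single neutral molecule with a ring of five atoms, two of them nitrogens bonded to each other. On that ring, the methoxymethyl group stands next to the nitrogen with the propanoyl group, and the nitrogen with the methyl group has the methylene carbon as its neighbour. By reaction energy is meant the difference between the separate, relaxed molecules of the two sides; the energies are electronic, in the gas phase; the two levels differ in how the energy is computed, not in the structures: the geometries are those of B3LYP-D3(BJ)/def2-SVP. This step's reaction energy reads -62.5 kcal/mol at M06-2X/def2-TZVP and -65.4 kcal/mol at ωB97M-V/def2-TZVP: a shift of -2.9 kcal/mol. Among the 137 steps counted for this class, the median shift is -3.2 kcal/mol, with eight of ten between -4.0 kcal/mol and -2.5 kcal/mol; this step, one of those counted, lies inside that span. On a further step of the class, the estimate of the reaction energy at ωB97M-V/def2-TZVP is the value at M06-2X/def2-TZVP less 3.2 kcal/mol, allowing 0.8 kcal/mol, as far as that span reaches from the median; that margin is on the change of level alone. On this step: -62.5 kcal/mol less 3.2 kcal/mol gives -65.7 kcal/mol, against -65.4 kcal/mol at ωB97M-V/def2-TZVP; the difference, 0.3 kcal/mol, is inside the margin.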